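`O=[C:1]=[NH:9].[NH:5]=[C:4]=[O:3]`

The bonds change in a ring of six atoms at the saddle point: C1, O3, C4, N5, H5 and N9. Two copies of the same molecule meet, `O=[C:1]=[NH:9]` and `[NH:5]=[C:4]=[O:3]`, and leave as `O=[C:1]([O:3][C:4]#[N:5])[NH2:9]`.

What must happen in that ring? O3 of one molecule attaches to C1 of its partner, and the C1-O3 bond forms. H5 leaves its nitrogen: the N5-H5 bond breaks and the N9-H5 bond forms. Around these three events the drawn bonds adjust. O3-C4 drops to a single bond, C1-N9 drops to a single bond, and C4-N5 is drawn triple in the product.

How high does the saddle point lie? An energy needs its convention stated beforehand: unless something else is named, an energy here is an electronic energy at B3LYP-D3(BJ)/def2-SVP in the gas phase, and a barrier is counted from the separated molecules. The saddle point and the minima on both sides were optimised at B3LYP-D3(BJ)/def2-SVP, and for the climb the calculation gives a barrier of 31.7 kcal/mol in electronic energy above the separated molecules at B3LYP-D3(BJ)/def2-SVP in the gas phase.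

What does the same functional give on these geometries once its dispersion term is left away? The single points yield a barrier of 35.0 kcal/mol in electronic energy above the separated molecules at B3LYP/def2-SVP//B3LYP-D3(BJ)/def2-SVP in the gas phase. Against the geometry's own level, going from B3LYP-D3(BJ)/def2-SVP to B3LYP/def2-SVP//B3LYP-D3(BJ)/def2-SVP, in electronic energy in the gas phase, raises the barrier, counted from the separated molecules, by 3.2 kcal/mol.

What does another functional with another basis set give, again as single points on the same geometries? Here the calculation arrives at a barrier of 35.0 kcal/mol in electronic energy above the separated molecules at ωB97M-V/def2-TZVP//B3LYP-D3(BJ)/def2-SVP in the gas phase. How does this number stand against that of the geometry's own level? According to the calculation, going from B3LYP-D3(BJ)/def2-SVP to ωB97M-V/def2-TZVP//B3LYP-D3(BJ)/def2-SVP, in electronic energy in the gas phase, raises the barrier, counted from the separated molecules, by 3.2 kcal/mol.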